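`O=S(=O)(c1ccccc1)[N:3]=[N+:7]=[N-:6].[CH2:9]=[CH2:2]`

The ring in which the bonds change has five atoms: N3, N7 and N6 from the azide chain, C2 and C9 from the alkene. The reaction as drawn is `O=S(=O)(c1ccccc1)[N:3]=[N+:7]=[N-:6].[CH2:9]=[CH2:2]>>O=S(=O)(c1ccccc1)[N:3]1[N:7]=[N:6][CH2:2][CH2:9]1`. As drawn, from left to right, this step is a 1,3-dipolar cycloaddition of an azide to an alkene.

Take nothing on trust and read the drawing atom by atom. N3 carries the sulfonyl group, whose sulfur also holds two oxygens and a phenyl ring. N7 stands in the middle of the chain with a formal positive charge, and N6 stands at its open end with a formal negative charge. On the right of the arrow both formal charges are gone. N3 is now bonded to sulfur, N7 and C9; N6 is bonded to N7 and C2. C2 and C9 are methylene carbons on both sides of the arrow, each with two hydrogens. Two bonds form: N3-C9 forms, and N6-C2 forms. C9-C2 drops to a single bond, and N3-N7 drops to a single bond. The sulfonyl group and the phenyl ring keep every bond they had in the drawing.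

A drawing gives connections and formal charges and stops there; heights and distances have to come from the calculation. For all that comes next, energies are given in electronic energy at B3LYP-D3(BJ)/def2-SVP in the gas phase and a barrier is counted from the complex of the two partners, unless something else is named. In the same way, by bond order is meant the Wiberg bond order in the IAO basis.

How far apart do N3 and C9 stand, and N6 and C2, close to the start of the stretch in which the bonds change? The point at 4% of the stretch of the path in which the bonds change has an electronic energy at B3LYP-D3(BJ)/def2-SVP in the gas phase of 10.2 kcal/mol above the complex of the two partners, with 2.51 Å for N3-C9 (bond order 0.06), 2.63 Å for N6-C2 (0.06).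

Now to the ring atoms N3, N7, N6, C2 and C9 at the saddle point. Where does the transition state lie? The transition state comes at 44% of the stretch of the path in which the bonds change. How high does it stand? The climb to it comes out as a barrier of 18.4 kcal/mol in electronic energy above the complex of the two partners at B3LYP-D3(BJ)/def2-SVP in the gas phase. Beside it stands a barrier of 22.9 kcal/mol in electronic energy above the complex of the two partners at ωB97M-V/def2-TZVP//B3LYP-D3(BJ)/def2-SVP in the gas phase. How far have N3-C9 and N6-C2 come there, as a pair? At the transition state the two forming bonds stand, on average, at 35% of their change in bond order; under 40% counts as early and over 60% as late, so it is early; the per cent of the stretch measures something else, the place on the way. The path has a single stage.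

What remains to be checked is the close of the stretch. What do N3-C9 and N6-C2 measure there, and what bond orders do they carry? The point at 95% of the stretch of the path in which the bonds change has an electronic energy at B3LYP-D3(BJ)/def2-SVP in the gas phase of 11.5 kcal/mol below the complex of the two partners, with 1.64 Å for N3-C9 (bond order 0.87), 1.58 Å for N6-C2 (0.93). From the point at 95% of that stretch the energy has 11.7 kcal/mol yet to fall to the minimum at the product end of the path. Over the step the calculation gives a reaction energy of -23.2 kcal/mol in electronic energy between the minima at the two ends of the path at B3LYP-D3(BJ)/def2-SVP in the gas phase.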